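`CCC(=O)[N-:9][N+:2](C)=[CH2:4].C[C:6]#[CH:3]>>CCC(=O)[N:9]1[N:2](C)[CH2:4][C:6](C)=[CH:3]1`

`CCC(=O)[N-:9][N+:2](C)=[CH2:4].CO[C:6]#[CH:3]>>CCC(=O)[N:9]1[N:2](C)[CH2:4][C:6](OC)=[CH:3]1`

Each of the two reactions drawn here, read from left to right, is a 1,3-dipolar cycloaddition of an azomethine imine to an alkyne.

The methyl member and the methoxy member start from the same azomethine imine, a chain of the three atoms N9, N2 and C4. N9 carries the negative formal charge and a propanoyl group, N2 carries the positive formal charge and a methyl group, and C4 is a methylene carbon double-bonded to N2. The partner in each member is a terminal alkyne, with C3 as the end carbon bearing hydrogen and C6 as the inner carbon of the triple bond. In both members two bonds form: C4-C6 and N9-C3. C4-N2 drops to a single bond, and C6-C3 drops from a triple to a double bond. The one group that is changed sits on C6: a methyl group in the methyl member, and a methoxy group, attached through its oxygen, in the methoxy member. C6 is itself a reacting atom: it is one end of the new bond C4-C6. Each product is a neutral five-membered ring of two adjacent nitrogen atoms and three carbon atoms, with one carbon-carbon double bond in the ring. There the changed group stands on C6, which is double-bonded to C3 and single-bonded to C4, while N9 keeps its propanoyl group and N2 its methyl group.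

A barrier means, for both members, the height above the separated molecules; no lower barrier is named where the two lie within 1.0 kcal/mol; all barriers here are electronic energies in the gas phase; the geometries come from B3LYP-D3(BJ)/def2-SVP for both levels. At B3LYP/def2-SVP the calculation gives 17.6 kcal/mol for the methyl member and 16.0 kcal/mol for the methoxy member; the gap is 1.6 kcal/mol, and the lower barrier is the methoxy member's. The methyl member comes to a barrier of 10.4 kcal/mol at B3LYP-D3(BJ)/def2-SVP, the methoxy member to one of 8.8 kcal/mol; between the two lies a gap of 1.6 kcal/mol, the methoxy member being the lower. The methyl member's barrier moves by -7.2 kcal/mol from B3LYP/def2-SVP to B3LYP-D3(BJ)/def2-SVP, the methoxy member's by -7.2 kcal/mol; the gap, the methoxy member's barrier less the methyl member's, stays at -1.6 kcal/mol: unchanged to the tenth. With 150 pairs of 171 reactions of this class counted, the sizes of the moves have these medians: 8.2 kcal/mol for a barrier, 0.5 kcal/mol for a gap; for eight of ten gaps the move is 1.1 kcal/mol or less; taken over the 103 pairs whose gap is called at B3LYP/def2-SVP: the same order at B3LYP-D3(BJ)/def2-SVP in 94, the other order in 1, too close to call in 8; this pair is among those counted. Turning to a further pair of the class, take the gap at B3LYP/def2-SVP as the estimate of the gap at B3LYP-D3(BJ)/def2-SVP, usually to within 1.1 kcal/mol; the barriers themselves move at least twice as far: 8.2 kcal/mol in the median against 0.5 kcal/mol; these numbers leave aside how near either level comes to the truth. Here the gap moves by 0.0 kcal/mol, which is within the allowance of 1.1 kcal/mol; the order of the two holds, with the methoxy member the lower at B3LYP/def2-SVP as at B3LYP-D3(BJ)/def2-SVP.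

How often such an estimate holds was counted on some computed cases of the class; for further cases it may hold less often.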